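`[CoH:3]<-1(<-[C-]#[O+])(<-[CH:5](c2cc(OC)ccc2-c2n(CC=C)c(=O)c3ccccc3c2)=[CH2:4]1)(<-[P:1](C)(C)C)<-[C-:6]#[O+]`

The organic partner is a vinyl arene held side-on on cobalt through its alkene carbons C5 and C4, and the benzene ring on C5 also carries a methoxy group and an isoquinolone whose nitrogen bears an allyl group. The step reads `[CoH:3]<-1(<-[C-]#[O+])(<-[CH:5](c2cc(OC)ccc2-c2n(CC=C)c(=O)c3ccccc3c2)=[CH2:4]1)(<-[P:1](C)(C)C)<-[C-:6]#[O+]>>[Co:3]([C@H:5]([CH3:4])c1c(ccc(OC)c1)-c1cc2ccccc2c(n1CC=C)=O)(<-[C-:6]#[O+])(<-[P:1](C)(C)C)<-[C-]#[O+]`. What happens here is a hydride shift from cobalt to the end carbon of a bound alkene. At the start Co3 holds trimethylphosphine and two carbon monoxide ligands, alongside H3 and the alkene. In the drawing, P1 labels the phosphorus and C6 labels the carbon of a carbon monoxide ligand. The allyl alkene and the isoquinolone carbonyl carry no bond to cobalt at either end. C4-H3 forms while Co3-H3 and Co3-C4 turn into an agostic contact. The end form is a cobalt alkyl in which C5 is a stereocentre holding Co3, the benzene ring, a hydrogen and the methyl group built on C4. The origin of the structures and energies is a neural network potential named OrbMol v2; OrbMol v2 aims to copy ωB97M-V/def2-TZVPD, and a small network taught at this level on similar steps corrected both geometries and energies. What does the drawing leave open? Which spin state applies? All three points were calculated with paired spins, as a singlet. Does the end form keep any contact between the metal and the new methyl group? It is not drawn, but at the end H3 and C4 are still held by Co3, an agostic contact. Where does the phosphine stand relative to H3? At the start P1 stands beside H3 on Co3, and at the end it still stands beside H3. How does the alkene lie against the metal-hydrogen bond? The alkene starts turned across the bond from Co3 to H3 and has not fully lined up at the saddle point. The shape comes next, beginning with the moving hydrogen. C4-H3 is 1.63 Å at the saddle and 1.17 Å in the product form. At the transition state Co3-H3 stands at 1.49 Å; it is 1.47 Å in the reactant form and 1.73 Å in the product form. The carbon framework on the metal follows. In the reactant form Co3-C4 is 2.05 Å, at the transition state 2.09 Å, in the product form 2.18 Å. At the saddle point Co3-C5 is 2.06 Å, in the product form 1.97 Å. C5-C4 runs from 1.40 Å through 1.41 Å in the transition state to 1.49 Å. The spectator ligands complete the picture. Co3-P1 passes from 2.17 Å through 2.20 Å in the transition state to 2.22 Å. Co3-C6 is 1.80 Å in the reactant form, 1.78 Å at the saddle point and 1.76 Å in the product form. The zero is the starting minimum, with gas-phase electronic energy. The step requires a climb of 10.6 kcal/mol to the saddle point. The path started from one starting conformer. The step ends 1.3 kcal/mol above its start. The product form faces a barrier that comes to 9.3 kcal/mol for the way back. Zero-point energy is left out of the electronic energies, and a hydrogen moves in this step. Forms with the ligands rearranged were not computed. No other reactive group of the molecule was examined. The drawing fixed which carbon ends on cobalt, and the calculation did not choose it.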